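Start with the groups on the reacting atoms in `[CH3:6][OH:3].CC(C)(C)OC[C:4](C)=[O:5]>>[CH2:6]=[O:3].CC(C)(C)OC[C@H:4](C)[OH:5]`. The step drawn here, read from left to right, is an uncatalysed transfer of two hydrogens from an alcohol to a carbonyl group. The alcohol is methanol, `[CH3:6][OH:3]`: C6 carries three hydrogens, H6 among them, and O3, and O3 carries H3. The carbonyl partner is a ketone, `C[C:4](=[O:5])COC(C)(C)C`. Its carbonyl carbon C4 is double-bonded to O5 and carries two carbon groups: a methyl group on one side and, on the other, a methylene group joined through an ether oxygen to a tert-butyl group. On the carbon side, H6-C6 breaks and H6-C4 forms. On the oxygen side, O3-H3 breaks and H3-O5 forms. C6-O3 rises to a double bond, and C4-O5 drops to a single bond. The products are formaldehyde, `[CH2:6]=[O:3]`, and a secondary alcohol, `C[C@H:4]([OH:5])COC(C)(C)C`, in which C4 is a new stereocentre bearing the former H6 and the hydroxyl oxygen O5. The two barriers are taken from the separated molecules; one level serves throughout, B3LYP-D3(BJ)/def2-SVP in the gas phase, for geometries and harmonic frequencies too; in this class two molecules meet at the saddle point. To the electronic barrier is added the change in zero-point energy, the energy that a molecule's vibrations keep even at absolute zero. For this step the calculation gives 21.8 kcal/mol in electronic energy and 19.8 kcal/mol with zero-point energy: its correction is -2.0 kcal/mol. Among 131 steps of this class the correction runs from -2.9 kcal/mol to -2.0 kcal/mol in four cases of five, with -2.4 kcal/mol as its median; the step told here lies at the upper end of that range. An estimate for a further step of the class: its electronic barrier with 2.4 kcal/mol taken off, give or take 0.5 kcal/mol; at least four counted steps in five bear that out. Here: 19.4 kcal/mol with the median correction, 19.8 kcal/mol by the calculation: 0.4 kcal/mol apart, inside the margin. B3LYP-D3(BJ)/def2-SVP puts this step's electronic barrier too low: on the same geometries ωB97M-V/def2-TZVP gives 31.0 kcal/mol.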